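`COC[C:1]1([C:9](=O)[N:4]=[N+:2]=[N-:5])CC1`

A: Start at C1. It is a carbon of a three-membered ring, and it carries a methoxymethyl arm and the carbonyl carbon C9. C9 bears the azide chain through N4, with N2 and N5 beyond it.

B: And the step as drawn?

A: It reads `COC[C:1]1([C:9](=O)[N:4]=[N+:2]=[N-:5])CC1>>COC[C:1]1([N:4]=[C:9]=O)CC1.[N:2]#[N:5]`.

B: What kind of step is that?

A: As drawn, from left to right, this step is a Curtius rearrangement.

B: Which bonds change?

A: C1-C9 breaks, C1-N4 forms and N4-N2 breaks. C9-N4 rises to a double bond, and N2 and N5 leave as dinitrogen.

B: What would one expect from the structures alone?

A: The forecaster pictured a single transition state with migration and nitrogen loss in one motion. It reasoned that the ring carbon would be a good migrating group, which is probably mistaken, as cyclopropyl groups tend to be comparatively poor ones. It wrongly supposed that the ring should help carry positive character at C1; a cyclopropane stabilises positive charge on a carbon attached to the ring, not on a ring carbon. The forecaster thought the tertiary carbon would add electron donation. The methoxymethyl arm was thought to disfavour migration slightly. The forecaster concluded that the barrier should lie a little below that of a plain primary analogue. It expected the dinitrogen triple bond and the isocyanate unit to more than repay the bonds lost. The forecaster judged that the substituents should change the reaction energy little.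

B: Then the barrier.

A: The level is ωB97M-V/def2-TZVP//B3LYP-D3(BJ)/def2-SVP in the gas phase and the energies are given in electronic energy, unless something else is named; a barrier is counted from the reactant at its lowest located minimum. The calculation finds a barrier in electronic energy above the reactant at its lowest located minimum at ωB97M-V/def2-TZVP//B3LYP-D3(BJ)/def2-SVP in the gas phase that comes to 32.3 kcal/mol. The blind forecast of 26.0 kcal/mol for the barrier in electronic energy above the reactant at its lowest located minimum at ωB97M-V/def2-TZVP//B3LYP-D3(BJ)/def2-SVP in the gas phase was 6.3 kcal/mol too low.

B: And with zero-point motion?

A: That brings a barrier in electronic energy with zero-point energy above the reactant at its lowest located minimum at ωB97M-V/def2-TZVP//B3LYP-D3(BJ)/def2-SVP in the gas phase that comes to 29.4 kcal/mol. The next kind of energy shows a barrier in enthalpy above the reactant at its lowest located minimum at ωB97M-V/def2-TZVP//B3LYP-D3(BJ)/def2-SVP in the gas phase that comes to 29.8 kcal/mol.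

B: What is the free energy of activation?

A: It is the difference in that energy between the saddle point and the starting minimum, the quantity on which a rate constant depends. Here the saddle point stands at a barrier in free energy (harmonic, 1 atm) above the reactant at its lowest located minimum at ωB97M-V/def2-TZVP//B3LYP-D3(BJ)/def2-SVP in the gas phase that comes to 28.4 kcal/mol. The other standard state has a barrier in free energy (harmonic, 1 M) above the reactant at its lowest located minimum at ωB97M-V/def2-TZVP//B3LYP-D3(BJ)/def2-SVP in the gas phase that comes to 28.4 kcal/mol.

B: And the low modes?

A: Their treatment gives a barrier in free energy (low modes after Grimme, 1 atm) above the reactant at its lowest located minimum at ωB97M-V/def2-TZVP//B3LYP-D3(BJ)/def2-SVP in the gas phase that comes to 28.8 kcal/mol. At the other standard state it gives a barrier in free energy (low modes after Grimme, 1 M) above the reactant at its lowest located minimum at ωB97M-V/def2-TZVP//B3LYP-D3(BJ)/def2-SVP in the gas phase that comes to 28.8 kcal/mol.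

B: Where else can the count start?

A: The reactant end of the path is a starting point of its own. From that end the path shows a barrier in electronic energy above the minimum at the reactant end of the path at ωB97M-V/def2-TZVP//B3LYP-D3(BJ)/def2-SVP in the gas phase that comes to 31.2 kcal/mol.

B: Where does the step lead?

A: To `COCC1(N=C=O)CC1` and `N#N`. The step ends at a -51.2 kcal/mol reaction energy in electronic energy between the separate, relaxed molecules of the two sides at ωB97M-V/def2-TZVP//B3LYP-D3(BJ)/def2-SVP in the gas phase. The blind forecast of -24.0 kcal/mol for the reaction energy in electronic energy between the separate, relaxed molecules of the two sides at ωB97M-V/def2-TZVP//B3LYP-D3(BJ)/def2-SVP in the gas phase was 27.2 kcal/mol too high.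

B: And along the path itself?

A: There the calculation has a -43.0 kcal/mol reaction energy in electronic energy between the minima at the two ends of the path at B3LYP-D3(BJ)/def2-SVP in the gas phase. The final figure is a -51.0 kcal/mol reaction energy in electronic energy between the minima at the two ends of the path at ωB97M-V/def2-TZVP//B3LYP-D3(BJ)/def2-SVP in the gas phase.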